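What stands around the reacting atoms before anything happens? The reactant `C[Si](C)(C)[C:3]1=[C:7](C(F)(F)F)[O:2][C:9](=[O:1])[C:4]1=O` is a five-membered ring with two substituted carbons side by side and two carbonyl groups side by side. A trimethylsilyl group stands on C3 and a trifluoromethyl group stands on C7. C9 carries O1 and lies between O2 and C4, and C4 carries a carbonyl oxygen of its own. The whole step, with its labels, is `C[Si](C)(C)[C:3]1=[C:7](C(F)(F)F)[O:2][C:9](=[O:1])[C:4]1=O>>C[Si](C)(C)[C:3]([C:7](C(F)(F)F)=[O:2])=[C:4]=O.[C-:9]#[O+:1]`. The step drawn here, read from left to right, is a loss of carbon monoxide from a furan-2,3-dione to an alpha-oxoketene.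

What has to change? O2-C9 and C9-C4 break, and C9 leaves with O1. In the open chain that remains, O2-C7 rises to a double bond, C4-C3 rises to a double bond and C3-C7 drops to a single bond.

What should all this cost? The forecaster reasoned that two sigma bonds would have to be paid for, with only partial return from the growing pi systems of the ketene and the carbonyl on C7. It reasoned that the trimethylsilyl group and the acyl group should ease both the barrier and the reaction energy. The forecaster reasoned that the two adjacent carbonyls would lose their repulsion. It thought the ring would be traded for two separate molecules, one holding the strong triple bond of carbon monoxide. It expected a reaction energy slightly uphill of thermoneutral.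

Those are expectations, and the height of the climb still has to be settled. What follows is electronic energy at ωB97M-V/def2-TZVP on geometries from B3LYP-D3(BJ)/def2-SVP in the gas phase wherever nothing else is named, with each barrier counted from the reactant at its lowest located minimum. For the climb out of the ring, the calculation finds a 25.9 kcal/mol barrier in electronic energy above the reactant at its lowest located minimum at ωB97M-V/def2-TZVP//B3LYP-D3(BJ)/def2-SVP in the gas phase. The blind forecast of 31.0 kcal/mol for the barrier in electronic energy above the reactant at its lowest located minimum at ωB97M-V/def2-TZVP//B3LYP-D3(BJ)/def2-SVP in the gas phase was 5.1 kcal/mol too high.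

Does the starting point change the answer? The minimum at the reactant end of the path is a starting point of its own, and from it the path shows a 25.6 kcal/mol barrier in electronic energy above the minimum at the reactant end of the path at ωB97M-V/def2-TZVP//B3LYP-D3(BJ)/def2-SVP in the gas phase.

Does the method change it? The structures can stay fixed while the energy is asked for again. With the saddle point and the minima on both sides kept as optimised at B3LYP-D3(BJ)/def2-SVP, the barrier in electronic energy above the reactant at its lowest located minimum in the gas phase comes to 25.7 kcal/mol at B3LYP-D3(BJ)/def2-SVP, 24.5 kcal/mol at M06-2X/6-311+G(d,p), 31.6 kcal/mol at PBE0-D3(BJ)/def2-SVP, 31.1 kcal/mol at ωB97X-D/def2-SVP and 25.9 kcal/mol at ωB97M-V/def2-TZVP. Each of these can also be set against the level that produced the geometries. For a start, going from B3LYP-D3(BJ)/def2-SVP to M06-2X/6-311+G(d,p)//B3LYP-D3(BJ)/def2-SVP, in electronic energy in the gas phase, lowers the barrier, counted from the reactant at its lowest located minimum, by 1.2 kcal/mol. Next, going from B3LYP-D3(BJ)/def2-SVP to PBE0-D3(BJ)/def2-SVP//B3LYP-D3(BJ)/def2-SVP, in electronic energy in the gas phase, raises the barrier, counted from the reactant at its lowest located minimum, by 5.9 kcal/mol. Last of the three, going from B3LYP-D3(BJ)/def2-SVP to ωB97X-D/def2-SVP//B3LYP-D3(BJ)/def2-SVP, in electronic energy in the gas phase, raises the barrier, counted from the reactant at its lowest located minimum, by 5.4 kcal/mol.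

What does a surrounding continuum do to the same climb? Going from the gas phase to a conductor-like polarizable continuum model of toluene at B3LYP-D3(BJ)/def2-SVP, in electronic energy, raises the barrier, counted from the reactant at its lowest located minimum, by 1.2 kcal/mol, and going from the gas phase to the SMD (solvation model based on density) continuum model of toluene at B3LYP-D3(BJ)/def2-SVP, in electronic energy, raises the barrier, counted from the reactant at its lowest located minimum, by 1.7 kcal/mol. The second solvent gets the same pair of questions. Going from the gas phase to a conductor-like polarizable continuum model of acetonitrile at B3LYP-D3(BJ)/def2-SVP, in electronic energy, raises the barrier, counted from the reactant at its lowest located minimum, by 2.2 kcal/mol, and going from the gas phase to the SMD (solvation model based on density) continuum model of acetonitrile at B3LYP-D3(BJ)/def2-SVP, in electronic energy, raises the barrier, counted from the reactant at its lowest located minimum, by 2.9 kcal/mol.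

Where does the step lead? The geometry's own level reports a 10.4 kcal/mol reaction energy in electronic energy between the minima at the two ends of the path at B3LYP-D3(BJ)/def2-SVP in the gas phase. The two ends show a 3.6 kcal/mol reaction energy in electronic energy between the minima at the two ends of the path at ωB97M-V/def2-TZVP//B3LYP-D3(BJ)/def2-SVP in the gas phase. The separated products show a 3.1 kcal/mol reaction energy in electronic energy between the separate, relaxed molecules of the two sides at ωB97M-V/def2-TZVP//B3LYP-D3(BJ)/def2-SVP in the gas phase. The blind forecast of 4.0 kcal/mol for the reaction energy in electronic energy between the separate, relaxed molecules of the two sides at ωB97M-V/def2-TZVP//B3LYP-D3(BJ)/def2-SVP in the gas phase was 0.9 kcal/mol too high, which counts as a hit.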